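Start with the groups next to the metal, shown here in the whole step: `[Rh+2:5]<-1<-2<-3<-4([O:1]C(=[O:2])C(C)(C)C)(<-[n:3]5c(cccc5-c5nn6c(CN(C(c7ccccc7)=O)CC6)[cH:4]5)C)<-[c]5(C)[c]1([c]4([c-]3(C)[c]52C)C)C>>[Rh+2:5]1<-2<-3<-4<-5(<-[O:1]=C([OH:2])C(C)(C)C)(<-[n:3]6c(-c7nn8c(CN(C(=O)c9ccccc9)CC8)[c:4]71)cccc6C)<-[c-]1(C)[c]2([c]3(C)[c]4([c]51C)C)C` At the start Rh5 carries pentamethylcyclopentadienyl and pivalate. The pyridine nitrogen N3 also sits on Rh5, and that pyridine carries a methyl group on one flank and a pyrazole on the other. Find C4 on the pyrazole: it lies between the carbon carrying the pyridine and the fused carbon, and it holds H4. The fused saturated ring has a benzoyl group on its amide nitrogen. The carboxylate reaches Rh5 through O1, while O2 sits on the same carbon with its own path to H4 open. The whole carries a single positive charge, with no counterion. The neural network potential OrbMol v2 yielded structures and energies.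

In the drawing Rh5-C4 and H4-O2 form while C4-H4 breaks. What happens here is a metalation of an aromatic carbon by rhodium, with the proton passed to a bound carboxylate. In the end drawing, pivalic acid stays on Rh5 through O1, and a new ring runs from Rh5 through N3, the pyridine carbon, the pyrazole carbon and C4. The ring of methylated carbons stays on the metal throughout.

The drawing leaves some things open. How far is C4 from the metal at the start? Does the proton travel in a line from carbon to oxygen? Does the nitrogen hold its place while the new ring forms? What happens to the oxygen on the metal?

At the start C4 touches Rh5, though no bond is drawn. Before the step Rh5-C4 is 2.43 Å, at the transition state 2.18 Å, after the step 2.04 Å. C4-H4 is 1.08 Å before the step and 1.30 Å at the saddle. H4-O2 moves from 1.33 Å at the saddle to 0.99 Å after the step. The angle C4-H4-O2 is 173° at the transition state. Rh5-N3 is 2.17 Å before the step, 2.15 Å at the saddle and 2.16 Å after the step. The angle N3-Rh5-C4 goes from 78° at the saddle to 78° after the step. Rh5-O1 moves from 2.06 Å before the step to 2.11 Å in the transition state and to 2.16 Å after the step.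

Now the energies, for anyone planning around this step. OrbMol v2 was fitted to ωB97M-V/def2-TZVPD, and a small network trained at that level on like steps corrected its electronic energies. The electronic energies contain no zero-point energy, and a hydrogen moves in this step. Gas-phase electronic energy is meant, measured from the starting minimum. The step costs an 11.3 kcal/mol barrier. A single initial conformer underlies the barrier. The barrier is counted from the form with a free carboxylate arm, not from the chelate. The end lies 1.6 kcal/mol below the start, and the product complex faces a barrier that comes to 12.9 kcal/mol for the way back.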